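The question is how high the barrier of the step `n1c2C(C=C(C(c2ccc1)=O)NCc1cccc(c1)/[CH:2]=[CH:1]/C(=O)OC)=O.[cH:5]1[cH:7][cH:4][cH:8]o1>>c12cccnc1C(=O)C=C(NCc1cccc([C@@H:2]3[C@@H:5]4O[C@@H:8]([CH:4]=[CH:7]4)[C@H:1]3C(=O)OC)c1)C2=O` comes out and how long the forming bonds are at its transition state.

The substrate has a double bond between C1 and C2. The ester group sits on C1 and an aryl ring sits on C2. That ring carries a side chain ending in a quinone ring fused to a pyridine ring. In the furan, C5 and C8 are the carbons next to the oxygen, and C7 and C4 lie between them. Between the two sides of the drawing, C2-C5 and C1-C8 form, C1-C2 turns into a single bond, and C7-C4 rises to a double bond. In the product an oxygen bridges C5 and C8. The reaction is a Diels-Alder reaction.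

The forecaster was shown the drawings, the changing bonds, the method and the questions, but no number. The forecaster reasoned that the furan would be a poor diene because it would sacrifice the stabilization of its ring. The forecaster thought that one ester group would activate the alkene only moderately. It reasoned that the aryl group would stabilize the reactant through conjugation and would lose that conjugation as C2 pyramidalized. The forecaster concluded that this disubstituted alkene would react with difficulty. From these points the forecaster inferred a value for the barrier.

For the forming bonds, the forecaster reasoned that the furan would supply electron density and that the ester group would make C2 the electrophilic end of the alkene. The forecaster argued that attack at C2 would place developing negative charge at C1 for the ester to stabilize. It thought that the aryl group would oppose this somewhat by favoring conjugation at C2. The forecaster concluded that C2-C5 should be the shorter forming bond and that C1-C8 should be the longer one. From this the forecaster inferred a length for each.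

Now to the energies. OrbMol v2 (a neural network potential) gave both geometries and energies. The potential was fitted to ωB97M-V/def2-TZVPD. Energies and geometries both include a correction from a small network trained on similar steps at the potential's target DFT level. For this step, the scale is gas-phase electronic energy, from the partners' complex. The calculation gives a barrier of 25.5 kcal/mol; the blind forecast of 27.0 kcal/mol for the barrier lay 1.5 kcal/mol too high. The energy balance of the step is a -4.2 kcal/mol reaction energy between the path's two minima. A single arrangement and conformer of the partners was followed, and a lower one may exist.

In the product the computed structure shows C2-C5 at 1.57 Å at the path's product end and C1-C8 at 1.56 Å at the path's product end. For the saddle point, charges and Wiberg bond orders are those of GFN2-xTB. The forming bonds there appear as C2-C5 with a bond order of 0.40 in the transition state and C1-C8 with a bond order of 0.34. The alkene unit of the same structure has C1-C2 with a bond order of 1.39. The furan ring has C5-C7 with a bond order of 1.30, C7-C4 with a bond order of 1.56 and C4-C8 with a bond order of 1.30.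

The distances remain. The computed saddle point has a C2-C5 separation of 2.06 Å at the saddle, and the forecast of 2.08 Å for C2-C5 lay 0.02 Å too long. The other forming bond is C1-C8 at 2.14 Å at the saddle; the guess of 2.30 Å for C1-C8 turned out 0.16 Å too long. The carbonyl group on the alkene lies under the diene (endo), and the other approach is not told here.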